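What stands on the reacting atoms? In `C[N+:8](=[CH2:6])[N-:5]C(=O)C(F)(F)F` the carbon end, C6, is a bare methylene doubly bonded to N8, and N8 carries a methyl group and a formal positive charge. Next to N8 stands N5, with the formal negative charge and a trifluoroacetyl group. The partner `Br[C:2]#[CH:4]` is an alkyne: C2 carries the bromine and C4 carries a hydrogen.

Which way can the two molecules join? C6 and N5 are the two ends that take up new bonds, and either alkyne carbon can go to either end. On the substituted carbon at nitrogen path, C6-C4 forms and N5-C2 forms, and the product is `C[N:8]1[CH2:6][CH:4]=[C:2](Br)[N:5]1C(=O)C(F)(F)F`, with the bromine on the ring carbon bonded to N5. On the substituted carbon at carbon path, C6-C2 forms and N5-C4 forms, and the product is `C[N:8]1[CH2:6][C:2](Br)=[CH:4][N:5]1C(=O)C(F)(F)F`, with the bromine on the ring carbon bonded to the methylene. Both products hold a five-membered ring. On both paths C6-N8 drops to a single bond, and the triple bond between C2 and C4 drops to a double bond.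

Which of the two should have the lower barrier? The forecaster reasoned that the trifluoroacetyl group would drain the lone pair of N5. It reasoned, mistakenly, that C6 would therefore be the nucleophilic end of the molecule; in an azomethine imine such as this, the nucleophilic end is the terminal nitrogen, N5. The forecaster thought that bromine would make C2 the better acceptor for such a carbon end. On the substituted carbon at carbon path that supposed match would be made, and the bromine would end up away from the trifluoroacetyl group. On the other path the bromine would have to pass close to that group and the lone pair of N5, which would add repulsion to what the forecaster took for a poorer electronic match. The forecaster expected that the substituted carbon at carbon path would have the lower barrier.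

Barriers are counted from the separated molecules; unless something else is named they are given in electronic energy, in the gas phase, at ωB97M-V/def2-TZVP//B3LYP-D3(BJ)/def2-SVP. On the two barriers, the blind forecast that the substituted carbon at carbon path would have the lower barrier does not hold: the barrier in electronic energy above the separated molecules at ωB97M-V/def2-TZVP//B3LYP-D3(BJ)/def2-SVP in the gas phase on the substituted carbon at carbon path, 12.4 kcal/mol, and that on the substituted carbon at nitrogen path, 12.7 kcal/mol, are about the same.

What do the two saddle points look like? The optimised structure of the substituted carbon at nitrogen path has lengths of 2.12 Å for C6-C4 and 2.59 Å for N5-C2 at the transition state of the substituted carbon at nitrogen path. That of the substituted carbon at carbon path has lengths of 2.23 Å for C6-C2 and 2.34 Å for N5-C4 at the transition state of the substituted carbon at carbon path.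

How far have the forming bonds come by then? The bond orders are of Wiberg's kind, in the IAO basis, at B3LYP-D3(BJ)/def2-SVP. In the calculation, the mean share of their change in bond order that the two forming bonds have made at the transition state of the substituted carbon at carbon path, 25%, and that at the transition state of the substituted carbon at nitrogen path, 25%, are about the same. The transition state is early in both paths.

Do the forming bonds keep pace within each path? The synchronicity at the transition state of the substituted carbon at nitrogen path, 0.58, is smaller than that at the transition state of the substituted carbon at carbon path, 0.83. Looking at the pair of bonds on the substituted carbon at nitrogen path, C6-C4 is further along than N5-C2 at the transition state of the substituted carbon at nitrogen path.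

Can the barriers single out one path? Set side by side, the barrier in electronic energy above the separated molecules at ωB97M-V/def2-TZVP//B3LYP-D3(BJ)/def2-SVP in the gas phase of the substituted carbon at nitrogen path and that of the substituted carbon at carbon path lie 0.3 kcal/mol apart, which counts as about the same. The substituted carbon at carbon path and the substituted carbon at nitrogen path lie too close to name a winner.

What of the two products? Taking each ring against its starting molecules, the reaction energy in electronic energy between the separate, relaxed molecules of the two sides at ωB97M-V/def2-TZVP//B3LYP-D3(BJ)/def2-SVP in the gas phase on the substituted carbon at nitrogen path, -60.3 kcal/mol, is higher than that on the substituted carbon at carbon path, -64.1 kcal/mol.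

One further pair of barriers remains: the barrier in electronic energy above the separated molecules at B3LYP-D3(BJ)/def2-SVP in the gas phase on the substituted carbon at carbon path, 6.4 kcal/mol, and that on the substituted carbon at nitrogen path, 7.3 kcal/mol, are about the same.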